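A: Start with the drawing, `C=[N:7]/C=[C:2](/C)[CH:3]=C`. C2 is an alkene carbon that carries a methyl group and the vinyl group whose inner carbon is C3. Across the double bond from C2 sits one more carbon, and that carbon is bonded to N7. N7 is the nitrogen of an imine with a terminal methylene end.

B: And the other side of the arrow?

A: `C=[N+:7](/C=[C-:2]/C)[CH:3]=C`. The vinyl group now sits on N7, which is drawn with a positive formal charge. C2 keeps its methyl group and is drawn with a negative formal charge. C2-C3 breaks and C3-N7 forms, all in the same step.

B: A vinyl group walking over a chain of three atoms. What would one make of that from the structures alone?

A: A forecaster who saw no number reasoned that the charge-separated product should sit above the neutral reactant. It reasoned that the transition state should therefore be pushed toward the product side, that is, late.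

B: And the sequence of the two bonds?

A: The forecaster thought a synchronous shift of this kind would be electronically unfavourable. It expected C2-C3 to stretch first, and it expected C3-N7 to close only once charge had separated. The forecaster pictured one transition state, but it expected a path in two stages, a stage of breaking and then a stage of forming. The forecaster judged that the unfavourable orbital situation and the energetic product should both push the barrier up.

B: Then walk the path. What conventions apply?

A: Two. On energies, unless something else is named, an energy here is an electronic energy at B3LYP-D3(BJ)/def2-SVP in the gas phase, and a barrier is counted from the minimum at the reactant end of the path. On the electronic measures, the charges are IAO charges and the bond orders are of Wiberg's kind, in the IAO basis.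

B: Pick a point where C3 is still attached to C2 and look at its distance to N7.

A: 25% into the stretch of the path in which the bonds change, the electronic energy at B3LYP-D3(BJ)/def2-SVP in the gas phase stands at 38.7 kcal/mol above the minimum at the reactant end of the path; C3-N7 is 2.15 Å long (bond order 0.10), C2-C3 is 1.55 Å long (0.99).

B: Where is the top, and what does it cost?

A: The transition state lies at 61% of the stretch of the path in which the bonds change. The climb to it comes out as an 81.6 kcal/mol barrier in electronic energy above the minimum at the reactant end of the path at B3LYP-D3(BJ)/def2-SVP in the gas phase. A single point on the same geometry yields an 81.9 kcal/mol barrier in electronic energy above the minimum at the reactant end of the path at ωB97M-V/def2-TZVP//B3LYP-D3(BJ)/def2-SVP in the gas phase.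

B: How do the two bonds stand at that top?

A: At the transition state, C3-N7 is further along than C2-C3.

B: Now the far end of the stretch. What is left between C2 and C3, and where is the energy?

A: 99% into the stretch of the path in which the bonds change, the electronic energy at B3LYP-D3(BJ)/def2-SVP in the gas phase stands at 72.8 kcal/mol above the minimum at the reactant end of the path; C3-N7 is 1.45 Å long (bond order 0.96), C2-C3 is 2.48 Å long (0.11).

B: Time to settle accounts with the forecast. The height?

A: The blind forecast of 42.0 kcal/mol for the barrier in electronic energy above the minimum at the reactant end of the path at B3LYP-D3(BJ)/def2-SVP in the gas phase came out 39.6 kcal/mol too low.

B: The place of the saddle point?

A: On that, the blind forecast that the transition state would be late holds: judged by how far the bond changes have come, the transition state is late.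

B: Which bond goes before the other?

A: Each bond has its own midpoint: C3-N7 reaches half of its change at 47% of the stretch of the path in which the bonds change, and C2-C3 reaches half of its change at 58% of that stretch. As for the sequence, the blind forecast that C2-C3 would change before C3-N7 along the path has the numbers leaning against it: they put C3-N7 ahead, though not by enough on every measure for a firm call.

B: And the number of stages?

A: About the shape of the path, the forecast that the path would run in two stages does not hold: the path has a single stage.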